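What can be read off the structures before any energy is known? Both reactions start from the same aryl azide, `[N-]=[N+]=Nc1cccc(F)c1`. Its partner is the terminal alkyne `C#CCOC(F)(F)F` in the trifluoromethoxy member and `C#CCC(F)(F)F` in the trifluoromethyl member. As drawn, the trifluoromethoxy member runs `Fc1cccc([N:2]=[N+:6]=[N-:9])c1.FC(F)(F)OC[C:3]#[CH:7]>>Fc1cccc(-[n:2]2[n:6][n:9][cH:7][c:3]2COC(F)(F)F)c1`. Two bonds form: N2-C3 and N9-C7. The product is a triazole with a ring of five atoms.

Where does the change sit? C7 carries a hydrogen and C3 carries a methylene carbon. The changed group stands on that methylene carbon, which lies between it and C3. The trifluoromethoxy group joins the methylene carbon through oxygen, the trifluoromethyl group through carbon. Neither group stands on a reacting atom.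

Can a change at that distance reach the barrier at all? The forecaster reasoned that both groups would act on the alkyne through the methylene carbon. The forecaster argued that an electron-poor alkyne would react more readily with an aryl azide. The forecaster thought that the carbon-oxygen bond beside the alkyne would be a good acceptor. The forecaster thought that the trifluoromethyl group would bring its fluorines closer in space but act through a weaker carbon-carbon acceptor. The forecaster expected these effects to pull in opposite directions and nearly cancel. The two barriers should come out about the same, with the trifluoromethoxy member marginally lower if anything.

The setting, unless another is named: electronic energy, ωB97M-V/def2-TZVP//B3LYP-D3(BJ)/def2-SVP, the gas phase, with a barrier measured from the separated molecules. On the order of the two barriers: the blind forecast that the two barriers would come out about the same does not hold: the barrier in electronic energy above the separated molecules at ωB97M-V/def2-TZVP//B3LYP-D3(BJ)/def2-SVP in the gas phase for the trifluoromethyl member, 19.5 kcal/mol, is higher than that for the trifluoromethoxy member, 18.3 kcal/mol. The blind forecast of 0.6 kcal/mol for the gap between the two barriers in electronic energy above the separated molecules at ωB97M-V/def2-TZVP//B3LYP-D3(BJ)/def2-SVP in the gas phase came out 0.6 kcal/mol too small.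

How large is the effect of the one changed group? The barrier in electronic energy above the separated molecules at ωB97M-V/def2-TZVP//B3LYP-D3(BJ)/def2-SVP in the gas phase of the trifluoromethyl member lies 1.2 kcal/mol above that of the trifluoromethoxy member.

What has to be known next is what each transition state looks like, and a measure is needed for that: the bond orders are of Wiberg's kind, in the IAO basis, at B3LYP-D3(BJ)/def2-SVP. Where do the two stand on the path? The transition state is early in both members. The methylene carbon that carries the changed group stands on C3. The bond to ask about is N2-C3, then N9-C7. Has either bond come a different distance from one member to the other? The two members are about the same in the mean share of their change in bond order that the two forming bonds have made, the share of its change in bond order that N2-C3 has made, the share of its change in bond order that N9-C7 has made and the synchronicity, all at the transition state.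

Where does the step end? The reaction energy in electronic energy between the separate, relaxed molecules of the two sides at ωB97M-V/def2-TZVP//B3LYP-D3(BJ)/def2-SVP in the gas phase for the trifluoromethoxy member, -73.3 kcal/mol, is lower than that for the trifluoromethyl member, -71.1 kcal/mol.

One check remains: what does the geometry's own level give for the two barriers? The barrier in electronic energy above the separated molecules at B3LYP-D3(BJ)/def2-SVP in the gas phase for the trifluoromethyl member, 13.5 kcal/mol, is higher than that for the trifluoromethoxy member, 11.8 kcal/mol.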